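Two starting structures, `Br[C:5]#[N+:7][O-:2]` and `C[C:9](c1c(F)c(F)c(F)c(F)c1F)=[CH2:4]`, and two ways to join them. What has to be known at the outset is what each molecule offers. The bromine compound is a chain of three atoms: C5 carries the bromine, N7 stands in the middle with a formal positive charge, and O2 stands at the other end with a formal negative charge. The second molecule has a double bond with two different ends: C9 carries the methyl group and a ring with five fluorine atoms, and C4 is a methylene end. Either end of the chain can meet either end of the double bond, and the two paths are named for what the substituted carbon, C9, meets.

On the substituted carbon at carbon path the reaction is drawn as `Br[C:5]#[N+:7][O-:2].C[C:9](c1c(F)c(F)c(F)c(F)c1F)=[CH2:4]>>C[C@@:9]1(c2c(F)c(F)c(F)c(F)c2F)[C:5](Br)=[N:7][O:2][CH2:4]1`: C5-C9 forms and O2-C4 forms. On the substituted carbon at oxygen path it is drawn as `Br[C:5]#[N+:7][O-:2].C[C:9](c1c(F)c(F)c(F)c(F)c1F)=[CH2:4]>>C[C@:9]1(c2c(F)c(F)c(F)c(F)c2F)[O:2][N:7]=[C:5](Br)[CH2:4]1`: C5-C4 forms and O2-C9 forms. The same five atoms, C9, C4, C5, N7 and O2, make up the ring of each product. C9 stands next to C5 in `C[C@:9]1(c2c(F)c(F)c(F)c(F)c2F)[CH2:4][O:2][N:7]=[C:5]1Br` and next to O2 in `C[C@@:9]1(c2c(F)c(F)c(F)c(F)c2F)[CH2:4][C:5](Br)=[N:7][O:2]1`. On both paths C9-C4 drops to a single bond, and C5-N7, drawn triple in the reactant, is drawn double in the products.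

That much is drawing, and what remains is open. How far have the new bonds come at each transition state? How high is each barrier? Where do the two transition states differ? What reaction energy goes with each path?

Any claim about the progress of a bond needs a yardstick: charges are IAO charges and bond orders are Wiberg bond orders in the IAO basis, at B3LYP-D3(BJ)/def2-SVP. Take the substituted carbon at carbon path, where the reacting atoms form a ring of five atoms at the transition state. How far have its two new bonds come? C5-C9 stands at 27% of its change in bond order at the transition state of the substituted carbon at carbon path, and O2-C4 stands at 27% of its change in bond order. The same question goes to the substituted carbon at oxygen path, which also has a ring of five reacting atoms at its transition state. C5-C4 stands at 27% of its change in bond order at the transition state of the substituted carbon at oxygen path, and O2-C9 stands at 16% of its change in bond order.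

The progress of a bond is one thing and the height of a barrier another, and a careful reader asks for the height separately. Energies come next: what follows is electronic energy at ωB97M-V/def2-TZVP on geometries from B3LYP-D3(BJ)/def2-SVP in the gas phase, with each barrier counted from the separated molecules, wherever nothing else is named. How high is each barrier? In the calculation, going from the substituted carbon at oxygen path to the substituted carbon at carbon path raises the barrier in electronic energy above the separated molecules at ωB97M-V/def2-TZVP//B3LYP-D3(BJ)/def2-SVP in the gas phase by 3.4 kcal/mol, from 9.3 kcal/mol to 12.7 kcal/mol. On that gap, the substituted carbon at oxygen path is favoured over the substituted carbon at carbon path, of the paths computed.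

What sets the two transition states apart? The charges are one place to look. Start with C5, which forms a new bond on both paths: the charge on C5 at the transition state of the substituted carbon at oxygen path, -0.12 e, and that at the transition state of the substituted carbon at carbon path, -0.13 e, are about the same. Then comes O2, at the other end of the chain: the charge on O2 at the transition state of the substituted carbon at oxygen path, -0.32 e, is more negative than that at the transition state of the substituted carbon at carbon path, -0.28 e. What of the two carbons of the former double bond? The calculation has C9 with a charge of 0.00 e at the transition state of the substituted carbon at carbon path and C4 with a charge of -0.23 e. Its rival shows C9 with a charge of 0.04 e at the transition state of the substituted carbon at oxygen path and C4 with a charge of -0.29 e.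

Where on the way from reactants to products do the saddle points stand? The transition state is early in both paths. And the products? The reaction energy in electronic energy between the separate, relaxed molecules of the two sides at ωB97M-V/def2-TZVP//B3LYP-D3(BJ)/def2-SVP in the gas phase on the substituted carbon at carbon path, -51.8 kcal/mol, is higher than that on the substituted carbon at oxygen path, -55.8 kcal/mol. One check remains for a sceptic: how far do the barriers hang on the level of the calculation? The barrier in electronic energy above the separated molecules at B3LYP-D3(BJ)/def2-SVP in the gas phase on the substituted carbon at carbon path, 7.0 kcal/mol, is higher than that on the substituted carbon at oxygen path, 3.2 kcal/mol.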